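Let us start with what is drawn on the board, the two partners `C[CH:3]=[C:6]=O` and `C[Si](C)(C)OC[CH:4]=[O:7]`. In the ketene, C3 carries a methyl group and a hydrogen and is double-bonded to C6. In the aldehyde, C4 carries a hydrogen and the silyloxymethyl group, and O7 is its carbonyl oxygen. We can read the changes straight off the drawing: C3-C4 forms and C6-O7 forms, while C3-C6 drops to a single bond and C4-O7 drops to a single bond. The product, `C[C@H]1C(=O)O[C@@H]1CO[Si](C)(C)C`, is a β-lactone drawn with a four-membered ring.

What should we make of these structures before any energy goes up? The forecaster pictured a single concerted step with O7 attacking C6 ahead of the closure of C3-C4. It reasoned that the methyl group on C3 would make C6 less electrophilic and add to the barrier. It thought the silyloxymethyl group on C4 would make C4 more electrophilic and help C3-C4 form. The forecaster judged that a reaction with no Lewis acid should be sluggish, and it assumed that a polar transition state would have no solvent to stabilise it. For the overall energy, the forecaster reasoned that trading two pi bonds for two sigma bonds should be strongly exothermic. It expected the four-membered ring to give some of that back, and it still expected a clearly downhill step.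

Before we write any number, one convention: what follows is electronic energy at ωB97M-V/def2-TZVP on geometries from B3LYP-D3(BJ)/def2-SVP in the gas phase wherever nothing else is named, with each barrier counted from the separated molecules. How high is the saddle point, then? For this step the calculation finds a barrier in electronic energy above the separated molecules at ωB97M-V/def2-TZVP//B3LYP-D3(BJ)/def2-SVP in the gas phase that comes to 19.9 kcal/mol. The blind forecast of 28.0 kcal/mol for the barrier in electronic energy above the separated molecules at ωB97M-V/def2-TZVP//B3LYP-D3(BJ)/def2-SVP in the gas phase came out 8.1 kcal/mol too high. For the two ends of the step, we write down a reaction energy of -37.3 kcal/mol in electronic energy between the separate, relaxed molecules of the two sides at ωB97M-V/def2-TZVP//B3LYP-D3(BJ)/def2-SVP in the gas phase. The blind forecast of -22.0 kcal/mol for the reaction energy in electronic energy between the separate, relaxed molecules of the two sides at ωB97M-V/def2-TZVP//B3LYP-D3(BJ)/def2-SVP in the gas phase came out 15.3 kcal/mol too high.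

Now let us put the other methods on the board beside that barrier: with the saddle point and the minima on both sides kept as optimised at B3LYP-D3(BJ)/def2-SVP, the barrier in electronic energy above the separated molecules in the gas phase comes to 16.1 kcal/mol at B3LYP-D3(BJ)/def2-SVP, 21.4 kcal/mol at ωB97X-D/6-311+G(d,p), 19.6 kcal/mol at ωB97X-D/def2-SVP, 22.0 kcal/mol at ωB97X-D/def2-TZVP and 19.9 kcal/mol at ωB97M-V/def2-TZVP. We can take the differences one at a time. Going from B3LYP-D3(BJ)/def2-SVP to ωB97X-D/def2-SVP//B3LYP-D3(BJ)/def2-SVP, in electronic energy in the gas phase, raises the barrier, counted from the separated molecules, by 3.4 kcal/mol. Next on our list, going from B3LYP-D3(BJ)/def2-SVP to ωB97X-D/def2-TZVP//B3LYP-D3(BJ)/def2-SVP, in electronic energy in the gas phase, raises the barrier, counted from the separated molecules, by 5.8 kcal/mol. And for the remaining entry, going from B3LYP-D3(BJ)/def2-SVP to ωB97X-D/6-311+G(d,p)//B3LYP-D3(BJ)/def2-SVP, in electronic energy in the gas phase, raises the barrier, counted from the separated molecules, by 5.3 kcal/mol.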